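`O=[C:8]1[O:2][CH2:5][CH:9]=[CH:4][C@H:7]1C(F)F>>O=[C:8]=[O:2].FC(F)/[CH:7]=[CH:4]\[CH:9]=[CH2:5]`

`O=[C:8]1[O:2][CH2:5][CH:9]=[CH:4][C@H:7]1c1ccccn1>>O=[C:8]=[O:2].c1ccc(/[CH:7]=[CH:4]\[CH:9]=[CH2:5])nc1`

The pair shown is made of two reactions of a single class: each time, from left to right as drawn, a retro-hetero-Diels-Alder loss of carbon dioxide from a 3,6-dihydro-2-pyranone to a diene.

The single change between the two structures is the group on C7: a difluoromethyl group in the difluoromethyl member, and in the 2-pyridyl member a 2-pyridyl group, bound through the ring carbon next to its ring nitrogen. On the left-hand side of each reaction stands one molecule, a six-membered cyclic ester with one carbon-carbon double bond in the ring. Its ring atoms run in the order C8, O2, C5, C9, C4, C7, with the double bond between C9 and C4. On the right-hand side of each reaction stand two molecules: carbon dioxide, made up of C8, O2 and the carbonyl oxygen, and an open-chain diene with the carbon chain C7, C4, C9, C5. In both reactions C7-C8 breaks and C5-O2 breaks. C7-C4, C9-C5 and O2-C8 each rise to a double bond, and C4-C9 drops to a single bond. The changed group sits directly on C7 on both sides: on the left-hand side on the ring carbon bonded to C8, on the right-hand side on a terminal carbon of the diene, with C5 as the methylene end of the chain. Carbon dioxide holds no part of it.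

A reaction energy is, for both members, the difference between the separate, relaxed molecules of the two sides, left-hand side subtracted from right-hand side; lower means more negative or less positive, and a lower member is named only where the two differ by more than 1.0 kcal/mol; the structures of reactants and products were optimised once, at B3LYP-D3(BJ)/def2-SVP, and their harmonic frequencies come from that level too; the reaction energies compared come from the single level B3LYP-D3(BJ)/def2-SVP, for the gas phase; a molecule's zero-point-corrected energy takes in, beside the electronic energy, the energy that its harmonic vibrations keep at absolute zero.

For the reaction energy in electronic energy the calculation returns 3.4 kcal/mol for the difluoromethyl member and -3.0 kcal/mol for the 2-pyridyl member: the 2-pyridyl member is lower in reaction energy by 6.4 kcal/mol.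

In the zero-point-corrected energy the reaction energy of the difluoromethyl member is -0.3 kcal/mol and that of the 2-pyridyl member -6.5 kcal/mol; the 2-pyridyl member's reaction energy is the lower of the two, by 6.2 kcal/mol.

The 2-pyridyl member's reaction energy less the difluoromethyl member's equals the energy of an exchange on paper, in which the 2-pyridyl member's reaction runs forwards and the difluoromethyl member's backwards.

From electronic energy to the zero-point-corrected energy, -3.7 kcal/mol is the shift of the difluoromethyl member's reaction energy and -3.5 kcal/mol that of the 2-pyridyl member's; the difference was -6.4 kcal/mol and becomes -6.2 kcal/mol: a change of 0.2 kcal/mol.

For this class the count runs over 300 pairs, which draw on 247 reactions: this change of the kind of energy shifts a reaction energy by 3.7 kcal/mol and the difference within a pair by 0.1 kcal/mol, median sizes; in eight pairs out of ten the difference changes by at most 0.3 kcal/mol; ranking is possible in electronic energy for 215 pairs: in the zero-point-corrected energy the ranking comes out the same in 206, opposite in none, too close to call in 9; the pairs counted for the class include this pair.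

For a pair of the class that was not counted, take the difference in the zero-point-corrected energy to be its value in electronic energy: within 0.3 kcal/mol of that value eight times out of ten; the ranking is kept in 206 of 215 ranked pairs; one reaction energy alone shifts by 3.7 kcal/mol in the median, at least double the 0.1 kcal/mol of a difference; the accuracy of the harmonic treatment is not what these counts test.

Held against that rule, this pair's difference changes by 0.2 kcal/mol, within the rule's 0.3 kcal/mol; the ranking is the same both times: the 2-pyridyl member lies lower in electronic energy and in the zero-point-corrected energy.

How often such an estimate holds was counted on some computed cases of the class; for further cases it may hold less often.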